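Look at the drawing: `CC1(C)Cc2c(-c3cc[nH]n3)sc(SC(C)(C)C)c2[C:3](=[O:1])C1.[IrH+:6]1<-2<-3<-4<-5(<-[NH:7](C)CC[O:5]1)<-[c]1(C)[c]2([c-]3(C)[c]4([c]51C)C)C>>CC1(C)Cc2c(-c3cc[nH]n3)sc(SC(C)(C)C)c2[C@@H:3]([OH:1])C1.[Ir+:6]<-1<-2<-3<-45(<-[c]6([c]1(C)[c]4(C)[c-]3([c]26C)C)C)[O:5]CC[N:7]5C`

How high is the barrier of this step, you ask? Walk along the drawing from the tert-butyl end of the ketone. That tert-butyl group sits on a sulfur, and the sulfur sits on a thiophene ring, which also carries a pyrazole ring on another carbon. The thiophene shares one edge with a six-membered ring, and that ring holds two methyl groups on a single carbon and the ketone carbon C3, double-bonded to O1. Now cross to the second molecule, and reach the metal through its nitrogen. N7 carries H7, a methyl group and a chain of two carbons ending at O5, and both N7 and O5 are attached to Ir6, which also holds H6. At the start Ir6 bears pentamethylcyclopentadienyl and an amino alkoxide. The whole is neutral, as the charges drawn on the metal and on its ring cancel. As drawn, the step is a transfer of two hydrogens, one from iridium and one from nitrogen, to a carbonyl group. By the drawing, C3-H6 and O1-H7 form while Ir6-H6 and N7-H7 break, and the two molecules make up a single complex at the start and at the end. Both energies and geometries are those of OrbMol v2, a neural network potential. In the arrangement computed, the aromatic ring on C3 faces the ring ligand of Ir6.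

The forecaster saw the structures, the type of step, the method and a remark on the start, but no number. The forecaster took the metal hydride as electron-rich, with the ring ligand and the alkoxide oxygen O5 both pushing density onto iridium, and judged H6 strongly hydridic. It read N7-H7 as a fairly acidic proton that would already hold O1 in a hydrogen bond, making the start an organised encounter complex. It judged the carbonyl the weak partner, as C3 was conjugated with an electron-rich sulfur ring and that conjugation would be lost on reduction. The neighbouring ring seemed fairly rigid, its paired methyl groups too remote to hinder much, and the stacking attraction and methyl crowding at the aromatic ring were treated as roughly cancelling. The forecaster pictured one concerted, asynchronous step, with hydride transfer leading and proton transfer trailing, and the organised start promised a modest barrier. It reasoned that the deactivated ketone would give a somewhat late top. For the energy change, it set donation from nitrogen and oxygen into iridium and the new alcohol's hydrogen bond to the ligand against the lost conjugation and lost metal hydride, and judged the step slightly uphill.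

Now for what the calculation found. OrbMol v2 imitates ωB97M-V/def2-TZVPD; a small network taught at this level on similar steps corrected its electronic energies. Zero-point energy is left out of the electronic energies, while a hydrogen moves in this step. Energies are gas-phase electronic energy, counted from the starting form. The answer to your question is that the step climbs an activation barrier of 24.4 kcal/mol. The start is one located arrangement of the partners, in one conformer, which need not be the lowest. For the barrier the guess came to 11.0 kcal/mol, 13.4 kcal/mol too low. The second minimum sits 10.2 kcal/mol above the first. For the end minus the start the forecast stood at 2.0 kcal/mol, 8.2 kcal/mol too low.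

Next, follow the atoms in motion. At the transition state the hydride lies nearer to carbon than to the metal but still bridges both, and the proton is on the move. At the outset Ir6-H6 is 1.59 Å, at the top 1.95 Å, and N7-H7 is 1.02 Å at the outset and 1.16 Å at the top. C3-H6 goes from 1.21 Å at the top to 1.10 Å at the finish, and at the finish O1-H7 is 0.98 Å. No length is given for O1-H7 in the transition structure, where the method is less certain. The guess for C3-H6 at the transition state, 1.52 Å, lay 0.31 Å too long. The guess for Ir6-H6 at the saddle, 1.74 Å, was 0.21 Å too short. The angle Ir6-H6-C3 measures 155° at the top. O1-C3 moves from 1.22 Å through 1.34 Å at the top to 1.41 Å. Last comes the frame around the metal. Ir6-N7 is 2.16 Å at the outset, 2.10 Å at the top and 1.97 Å at the finish, and at the outset Ir6-O5 is 2.07 Å, at the top 2.00 Å, at the finish 1.97 Å. The other steps of the cycle were left out.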